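`C[N:4]=[N+:1]=[N-:3].C/[CH:8]=[CH:5]\C1OCCO1`

Notes on this step, from the drawing. N4 carries a methyl group, N3 is the bare end of the azide chain, and N1 sits between them. On the alkene, C8 carries a methyl group and C5 carries the cyclic acetal, a five-membered ring with two oxygens.

The reaction as drawn: `C[N:4]=[N+:1]=[N-:3].C/[CH:8]=[CH:5]\C1OCCO1>>C[N:4]1[N:1]=[N:3][C@@H:5](C2OCCO2)[C@H:8]1C`

As drawn, from left to right, this step is a 1,3-dipolar cycloaddition of an azide to an alkene.

N4-C8 and N3-C5 are the two bonds that form, and they close a ring through N4, N1, N3, C5 and C8. C8-C5 drops to a single bond, and so does N4-N1.

Blind forecast first. The forecaster judged the methyl group and the acetal carbon to be weak perturbations of the alkene. The forecaster thought methyl azide unactivated as well. It reasoned that no matching of frontier orbitals would lower the barrier. It expected the cis substituents to lean toward each other and toward the azide at the transition state. For the reaction energy, the forecaster reasoned that one carbon-carbon pi bond and the azide pi system would give way to two new sigma bonds. It expected a release of energy from this, and it thought repulsion between the methyl group and the acetal in the product would hold that release back.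

How high is the saddle point? Unless the sentence names something else, read every energy as electronic energy at ωB97M-V/def2-TZVP on geometries from B3LYP-D3(BJ)/def2-SVP in the gas phase and every barrier as measured from the separated molecules. The climb comes out as a 19.0 kcal/mol barrier in electronic energy above the separated molecules at ωB97M-V/def2-TZVP//B3LYP-D3(BJ)/def2-SVP in the gas phase. The blind forecast of 21.0 kcal/mol for the barrier in electronic energy above the separated molecules at ωB97M-V/def2-TZVP//B3LYP-D3(BJ)/def2-SVP in the gas phase was 2.0 kcal/mol too high, which counts as a hit.

Now the kinds of energy, one at a time. Adding the zero-point term gives a 20.3 kcal/mol barrier in electronic energy with zero-point energy above the separated molecules at ωB97M-V/def2-TZVP//B3LYP-D3(BJ)/def2-SVP in the gas phase. Enthalpy gives a 19.5 kcal/mol barrier in enthalpy above the separated molecules at ωB97M-V/def2-TZVP//B3LYP-D3(BJ)/def2-SVP in the gas phase. The next kind in line brings a 33.8 kcal/mol barrier in free energy (harmonic, 1 atm) above the separated molecules at ωB97M-V/def2-TZVP//B3LYP-D3(BJ)/def2-SVP in the gas phase. The low-mode treatment then gives a 33.8 kcal/mol barrier in free energy (low modes after Grimme, 1 atm) above the separated molecules at ωB97M-V/def2-TZVP//B3LYP-D3(BJ)/def2-SVP in the gas phase.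

The standard state of a free energy for dissolved molecules is unit molar concentration of each species, where a gas uses a fixed pressure. On that footing the calculation has a 31.9 kcal/mol barrier in free energy (harmonic, 1 M) above the separated molecules at ωB97M-V/def2-TZVP//B3LYP-D3(BJ)/def2-SVP in the gas phase.

All of that starts from the separated molecules. The other starting point is the complex at the reactant end of the path. From that minimum the climb is a 24.3 kcal/mol barrier in electronic energy above the complex of the two partners at ωB97M-V/def2-TZVP//B3LYP-D3(BJ)/def2-SVP in the gas phase. The free-energy counterpart is a 27.4 kcal/mol barrier in free energy (harmonic, 1 M) above the complex of the two partners at ωB97M-V/def2-TZVP//B3LYP-D3(BJ)/def2-SVP in the gas phase.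

The distance between the two zeros can also be stated on its own. Counted from the complex of the two partners the barrier in electronic energy at B3LYP-D3(BJ)/def2-SVP in the gas phase is 8.5 kcal/mol higher than counted from the separated molecules. One caution: in a basis of this size each partner borrows the other's basis functions once the two are close, which lowers the complex and the transition state by a few kcal/mol against the separated molecules (basis-set superposition).

Now where the step leads, which is the closed ring. The path ends with a reaction energy of -28.8 kcal/mol in electronic energy between the minima at the two ends of the path at ωB97M-V/def2-TZVP//B3LYP-D3(BJ)/def2-SVP in the gas phase. The geometry method has a reaction energy of -23.9 kcal/mol in electronic energy between the minima at the two ends of the path at B3LYP-D3(BJ)/def2-SVP in the gas phase. I also note a reaction energy of -34.1 kcal/mol in electronic energy between the separate, relaxed molecules of the two sides at ωB97M-V/def2-TZVP//B3LYP-D3(BJ)/def2-SVP in the gas phase. The blind forecast of -25.0 kcal/mol for the reaction energy in electronic energy between the separate, relaxed molecules of the two sides at ωB97M-V/def2-TZVP//B3LYP-D3(BJ)/def2-SVP in the gas phase was 9.1 kcal/mol too high.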